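Groups at the reacting atoms, read from the drawing `C1C[N+:1]([O-:8])=[CH:4]C1.FC(F)(F)[C:9]#[N:7]>>FC(F)(F)[C:9]1=[N:7][C@@H:4]2CCC[N:1]2[O:8]1`: C9, the carbon of the cyano group, bears a trifluoromethyl group, while C4 is the ring carbon double-bonded to N1, and N1 bears O8. As drawn, from left to right, this step is a 1,3-dipolar cycloaddition of a nitrone to a cyano group. Two molecules stand on the left. The nitrone `[O-:8][N+:1]1=[CH:4]CCC1` is a five-membered ring of four carbons and one nitrogen, with a formal plus charge on N1 and a formal minus charge on O8. Its partner `[N:7]#[C:9]C(F)(F)F` is trifluoroacetonitrile, with a triple bond between C9 and N7. On the right stands one molecule, `FC(F)(F)[C:9]1=[N:7][C@@H:4]2CCC[N:1]2[O:8]1`, a fused bicycle with no formal charges. Two bonds form: C4-N7 joins the ring carbon to the nitrile nitrogen, and O8-C9 joins the oxide oxygen to the nitrile carbon. No drawn bond breaks. C4-N1 drops to a single bond, and N7-C9 drops to a double bond. The new ring holds N1, O8, C9, N7 and C4, and it shares the C4-N1 bond with the old ring. C4, with its hydrogen, is a stereocentre in the product, drawn as one configuration. Both reaction energies are differences between the separate, relaxed molecules of the two sides, product side less reactant side; a single level serves throughout, B3LYP-D3(BJ)/def2-SVP in the gas phase, for geometries and harmonic frequencies too; the class is one in which two molecules become one. A correction of +3.6 kcal/mol leads from this step's reaction energy of -33.5 kcal/mol in electronic energy to -29.9 kcal/mol with zero-point energy. The correction is a change in zero-point energy, the energy that every vibration keeps even at absolute zero: one molecule made from two has more vibrations than the two had together. Across all classes, over 22,029 computed steps in which two molecules become one (none larger than 28 non-hydrogen atoms), +4.5 kcal/mol is the median correction, and from +3.4 kcal/mol to +5.6 kcal/mol lie four in five; without a class to go by, the estimate is the electronic reaction energy plus 4.5 kcal/mol, give or take 1.1 kcal/mol. That margin comes from the classes counted, most of them cycloadditions, and holds less often outside them. In this one class 67 steps are counted: median correction +3.6 kcal/mol, four fifths of them between +3.3 kcal/mol and +3.8 kcal/mol; this step's own correction lies inside that range. On a further step of the class the estimate of the reaction energy with zero-point energy is its electronic reaction energy plus 3.6 kcal/mol, give or take 0.3 kcal/mol (how far that range reaches from its median); what the margin covers is the correction's spread, not the error of a reaction energy. On this step the coarser rule gives -29.0 kcal/mol against -29.9 kcal/mol computed: 0.9 kcal/mol apart, inside the coarser rule's margin of 1.1 kcal/mol. The class's rule on this step: -33.5 kcal/mol plus 3.6 kcal/mol gives -29.9 kcal/mol, which is the computed value to the tenth; of the two the class's rule lands nearer.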